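Which bonds change in `C[N+:1](C)([CH2:6][CH:5]=[CH2:9])[CH-:2][c:4]1ccccn1>>C[N:1](C)[C@@H:2]([CH2:9][CH:5]=[CH2:6])[c:4]1ccccn1`, and where does the barrier of this step stand among the steps of its class? C9-C2 has to form and C6-N1 has to break. The step drawn here, read from left to right, is a [2,3]-sigmatropic rearrangement of an allylic sulfonium or ammonium ylide. The reactant `[CH2:9]=[CH:5][CH2:6][N+:1](C)(C)[CH-:2][c:4]1ccccn1` is an ammonium ylide: N1 bears the formal positive charge and its neighbour C2 the formal negative charge. N1 also carries two methyl groups and an allyl group, attached through the methylene carbon C6, with a double bond from C5 to the terminal carbon C9. C2 carries one hydrogen and a pyridine ring, attached at C4, the ring carbon next to the ring nitrogen. C9-C5 drops to a single bond and C5-C6 rises to a double bond, which makes C6 the methylene end of a new terminal alkene. In the product `[CH2:6]=[CH:5][CH2:9][C@@H:2]([c:4]1ccccn1)[N:1](C)C`, the formal charges are gone: N1 is a neutral tertiary amine nitrogen, and C2 is a stereocentre that bears the new bond to C9. Electronic energies in the gas phase, barriers from the reactant at its lowest located minimum; both levels on geometries from B3LYP-D3(BJ)/def2-SVP. From B3LYP-D3(BJ)/def2-SVP to ωB97M-V/def2-TZVP this step's barrier goes from 8.7 kcal/mol to 13.6 kcal/mol: by +4.9 kcal/mol. Computed alike, 67 steps of its class show a median move of +6.1 kcal/mol; eight of ten of those steps lie between +4.2 kcal/mol and +8.8 kcal/mol: this step lies inside that span. The barrier at ωB97M-V/def2-TZVP of a next step computed alike is estimated by its barrier at B3LYP-D3(BJ)/def2-SVP with the class's median added, give or take 2.7 kcal/mol: of the steps counted, eight of ten or more bear that out. This step's own barriers, 8.7 kcal/mol at B3LYP-D3(BJ)/def2-SVP and 13.6 kcal/mol at ωB97M-V/def2-TZVP, differ by 4.9 kcal/mol; after the median is added the sum, 14.8 kcal/mol, stands 1.2 kcal/mol away, within the allowance. This step belongs to the 67 steps counted.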